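The forecaster thought first of the ring: on seeing `C[NH:1][CH2:6]/[N:5]=[C:3](/N)O>>C[NH:1][C@@:3](N)(O)[N:5]=[CH2:6]`, it reasoned that an amino group shifting across a carbon-nitrogen double bond would have to hold old and new bond partly present at once in a cycle of four atoms. Let us put the drawing on the board ourselves. The reactant is `C[NH:1][CH2:6]/[N:5]=[C:3](/N)O`. N1 carries a methyl group and a hydrogen and is bonded to the methylene carbon C6. C6 is bonded to N5, and N5 is doubly bonded to C3, which bears an amino group and a hydroxyl group. In the product, `C[NH:1][C@@:3](N)(O)[N:5]=[CH2:6]`, N1 sits on C3. So N1-C3 forms, C6-N1 breaks, C3-N5 drops to a single bond, and C6-N5 rises to a double bond. The four reacting atoms N1, C6, N5 and C3 make up the ring.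

Now the forecaster's argument for the height. The forecaster argued that so tight a ring would bend the angles badly, and that orbital symmetry would give such a shift no help. It reasoned that the lone pair on N1 could add to C3 like a nucleophile while the old bond gives, which should soften the cost somewhat. The barrier was still expected to be high.

For the look of the saddle point, the forecaster reasoned that the reactant would benefit from conjugation of the amino and hydroxyl groups with the double bond. The product should then lie above the reactant, in the forecaster's view, since those groups would stand on a saturated carbon there. The forecaster inferred that a step of this kind would have a late transition state. It expected the breaking bond to be stretched beyond its normal length, and it expected the forming bond to be somewhat shorter and already partly made.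

We turn to the geometry. The calculation gives 1.59 Å for N1-C3 and 1.86 Å for C6-N1 at the transition state. Before we speak of bond orders, a word on terms: by bond order is meant the Wiberg bond order in the IAO basis, by charge the IAO charge, at B3LYP-D3(BJ)/def2-SVP on the data set's geometries. On how far each bond has come: N1-C3 has made 81% of its change in bond order at the transition state, and C6-N1 has made 45% of its change in bond order. For the pair, the two forming and breaking bonds have made 63% of their change in bond order on average. The two bonds of the N5 bridge appear in the calculation as C3-N5 with a bond order of 1.11 and C6-N5 with a bond order of 1.36.

Now we need energies, and here is the convention: the level is B3LYP-D3/TZVP in the gas phase and the energies are given in electronic energy, unless something else is named; a barrier is counted from the reactant as the data set optimised it on its own. The energies are the RGD1 data set's own, at B3LYP-D3/TZVP; the set assigned the saddle point to this reaction with a trained classifier and reports no path followed from it at a DFT level; bond orders and charges are ours, at B3LYP-D3(BJ)/def2-SVP on the data set's geometries. For the climb the calculation gives a barrier of 57.2 kcal/mol in electronic energy at B3LYP-D3/TZVP in the gas phase (above the reactant as the data set optimised it on its own). Between the two sides it gives a reaction energy of 11.0 kcal/mol in electronic energy at B3LYP-D3/TZVP in the gas phase (between the molecules of the two sides, each as the data set optimised it on its own). For the way back it gives a reverse barrier of 46.2 kcal/mol in electronic energy at B3LYP-D3/TZVP in the gas phase (above the product as the data set optimised it on its own).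

We go through the guesses one by one. On the height: the blind forecast of 44.0 kcal/mol for the barrier in electronic energy at B3LYP-D3/TZVP in the gas phase (above the reactant as the data set optimised it on its own) came out 13.2 kcal/mol too low. On the position of the saddle point: the blind forecast that the transition state would be late holds: the transition state is late. On the forming bond: the blind forecast of 1.95 Å for N1-C3 at the transition state came out 0.36 Å too long. On the breaking bond: the forecast of 2.05 Å for C6-N1 came out 0.19 Å too long.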